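Student: In the ring closure of `C/[CH:1]=[C:7](/N)[N:6]=[C:2](N)N` to `CC1C(N)=NC1(N)N`, how does the new carbon-carbon bond grow along the path, and how high is the barrier?

Tutor: Let us begin with the ring of atoms in which the bonds change. It has four members: C1, C7, N6 and C2. In the labelled reactant `C/[CH:1]=[C:7](/N)[N:6]=[C:2](N)N` three of the four links are already there. C1 is joined to C7 by a double bond, C7 to N6 by a single bond, and N6 to C2 by a double bond. C1 bears a methyl group and one hydrogen, C7 bears one amino group, and C2 bears two amino groups. The two ends of this chain, C1 and C2, are unconnected.

Now read the product, `C[CH:1]1[C:2](N)(N)[N:6]=[C:7]1N`. C2-C1 forms, and this closes the four-membered ring. C7-C1 drops to a single bond. C7-N6 rises to a double bond. C2-N6 drops to a single bond. The substituents stay where they were, so C2 ends as a saturated carbon that carries both amino groups, and C1 as a saturated carbon with its methyl group.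

That leaves several things open. How long is C2-C1 at a given place on the path, and what does the molecule cost in energy there? Where on the path does the transition state lie? How high is the barrier?

Two conventions are needed for the walk. For the energies, barriers are counted from the minimum at the reactant end of the path; unless something else is named they are given in electronic energy, in the gas phase, at B3LYP-D3(BJ)/def2-SVP. For the bonds, by bond order is meant the Wiberg bond order in the IAO basis.

Start on the reactant side and keep your eye on the gap between C1 and C2, the one link of the ring that is still missing. The calculation finds that at 27% of the stretch of the path in which the bonds change the electronic energy at B3LYP-D3(BJ)/def2-SVP in the gas phase is 40.3 kcal/mol above the minimum at the reactant end of the path, with C2-C1 at 2.36 Å (bond order 0.22).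

Next, where is the top? According to the calculation, the transition state lies at 44% of the stretch of the path in which the bonds change. Then, judged by how far the bond changes have come, the transition state is central. For the new bond itself, the calculation finds that C2-C1 reaches half of its change at 50% of the stretch of the path in which the bonds change. As for the form of the whole route, the path runs in one stage.

Now move over to the product side and look at the same pair of atoms again, C1 and C2, together with the energy. The calculation finds that at 73% of the stretch of the path in which the bonds change the electronic energy at B3LYP-D3(BJ)/def2-SVP in the gas phase is 35.4 kcal/mol above the minimum at the reactant end of the path, with C2-C1 at 1.93 Å (bond order 0.69).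

What remains is your question about the height. For the path itself the calculation gives a barrier of 42.6 kcal/mol in electronic energy above the minimum at the reactant end of the path at B3LYP-D3(BJ)/def2-SVP in the gas phase. With the energy taken again on the same geometries, the calculation gives a barrier of 42.9 kcal/mol in electronic energy above the minimum at the reactant end of the path at ωB97M-V/def2-TZVP//B3LYP-D3(BJ)/def2-SVP in the gas phase.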